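`[CH3:3][OH:8].COC(=O)c1ccc([C:4](C)=[O:5])cc1`

The bonds H3-C4, H8-O5, H3-C3 and O8-H8 are those to be made and broken in `[CH3:3][OH:8].COC(=O)c1ccc([C:4](C)=[O:5])cc1>>[CH2:3]=[O:8].COC(=O)c1ccc([C@H:4](C)[OH:5])cc1`. As drawn, from left to right, this step is an uncatalysed transfer of two hydrogens from an alcohol to a carbonyl group. The alcohol is methanol, `[CH3:3][OH:8]`, the source of both hydrogens: C3 carries H3 and two other hydrogens and is singly bonded to O8, which carries H8. Its partner, `COC(=O)c1ccc([C:4](C)=[O:5])cc1`, is a benzene ring with two groups para to each other, a methyl ester group and an acetyl group. The reacting carbonyl group is that of the acetyl group, in which C4 is bonded to a ring carbon, to a methyl group and, by a double bond, to O5. The ester group holds a carbonyl group as well, but it carries no labels, and neither it nor the ring has a bond on the list of changes. H3 passes from C3 to C4, so H3-C3 breaks and H3-C4 forms. H8 passes from O8 to O5, so O8-H8 breaks and H8-O5 forms. Two bonds therefore form and two break, all of them to hydrogen. In the same step, C3-O8 rises to a double bond and C4-O5 drops to a single bond. No bond joins a carbon or oxygen atom of one molecule to one of the other. The products are formaldehyde, `[CH2:3]=[O:8]`, and the secondary alcohol `COC(=O)c1ccc([C@H:4](C)[OH:5])cc1`, in which C4 is a new stereocentre, drawn as one enantiomer, bearing a hydroxyl group, the former H3, the methyl group and the ring. Both barriers are electronic energies in the gas phase, counted from the separated molecules, on geometries from B3LYP-D3(BJ)/def2-SVP. This step's barrier reads 25.0 kcal/mol at B3LYP-D3(BJ)/def2-SVP and 33.6 kcal/mol at ωB97M-V/def2-TZVP, a move by +8.6 kcal/mol. Its class, 51 steps computed alike, has a median of +9.0 kcal/mol for that change, with eight of ten from +8.6 kcal/mol to +10.0 kcal/mol: this step lies at the lower edge of that span. In eight of ten or more of these steps the class's median, added to the barrier at B3LYP-D3(BJ)/def2-SVP, gave the barrier at ωB97M-V/def2-TZVP to within 1.0 kcal/mol: on a next step of the class computed alike allow for that much. This step's own sum, 34.0 kcal/mol, misses its barrier at ωB97M-V/def2-TZVP by 0.4 kcal/mol: within the allowance; taken as it is, the barrier at B3LYP-D3(BJ)/def2-SVP misses that at ωB97M-V/def2-TZVP by 8.6 kcal/mol; this step is itself among the 51 steps counted.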